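`CC(=O)[C@H:4]1[CH:8]=[CH:1][CH2:3][O:9][S@@:2]1=O`

Six atoms make up the ring: C4, C8, C1, C3, O9 and S2, closed by the bond from S2 back to C4. C8 and C1 share the double bond of the ring, C4 carries the carbonyl group, and S2 carries an oxygen outside the ring. The drawn reaction is `CC(=O)[C@H:4]1[CH:8]=[CH:1][CH2:3][O:9][S@@:2]1=O>>CC(=O)/[CH:4]=[CH:8]\[CH:1]=[CH2:3].O=[S:2]=[O:9]`. As drawn, from left to right, this step is a retro-hetero-Diels-Alder loss of sulfur dioxide from a sultine to a diene.

Which bonds have to change? Reading the two sides of the reaction, C4-S2 breaks and C3-O9 breaks, and the ring opens into two molecules. C4-C8 rises to a double bond, and C1-C3 rises to a double bond. C8-C1 drops to a single bond, and O9-S2 rises to a double bond. In the calculated transition state the reacting atoms form a ring of six atoms, and its shape is endo, with the carbonyl group on C4 turned s-trans to the forming C4-C8 double bond.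

How high is this saddle point, from where is its height counted, and what becomes of that height at other levels? Each question needs an energy, and the convention comes here: the level is ωB97M-V/def2-TZVP//B3LYP-D3(BJ)/def2-SVP in the gas phase and the energies are given in electronic energy, unless something else is named; a barrier is counted from the reactant at its lowest located minimum. On that convention, the step has a barrier of 28.8 kcal/mol in electronic energy above the reactant at its lowest located minimum at ωB97M-V/def2-TZVP//B3LYP-D3(BJ)/def2-SVP in the gas phase.

Does the starting point of the count alter the figure? One molecule enters this step, and the minimum at the reactant end of the path is a starting point of its own. The climb comes out as a barrier of 28.8 kcal/mol in electronic energy above the minimum at the reactant end of the path at ωB97M-V/def2-TZVP//B3LYP-D3(BJ)/def2-SVP in the gas phase.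

What do other levels give for the same geometries? Here they stand side by side: keeping the structures of the saddle point and of the minima on both sides as B3LYP-D3(BJ)/def2-SVP gave them, the barrier in electronic energy above the reactant at its lowest located minimum in the gas phase is 24.5 kcal/mol at B3LYP-D3(BJ)/def2-SVP, 32.2 kcal/mol at ωB97X-D/def2-SVP, 27.8 kcal/mol at ωB97X-D/def2-TZVP and 28.8 kcal/mol at ωB97M-V/def2-TZVP.

How large is each shift against the level of the geometries themselves? For the first of the two comparisons, going from B3LYP-D3(BJ)/def2-SVP to ωB97X-D/def2-SVP//B3LYP-D3(BJ)/def2-SVP, in electronic energy in the gas phase, raises the barrier, counted from the reactant at its lowest located minimum, by 7.7 kcal/mol. For the second, going from B3LYP-D3(BJ)/def2-SVP to ωB97X-D/def2-TZVP//B3LYP-D3(BJ)/def2-SVP, in electronic energy in the gas phase, raises the barrier, counted from the reactant at its lowest located minimum, by 3.3 kcal/mol.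

Where does the step lead, once the ring has opened? The path closes with a reaction energy in electronic energy between the minima at the two ends of the path at B3LYP-D3(BJ)/def2-SVP in the gas phase that comes to 6.9 kcal/mol. The step ends with a reaction energy in electronic energy between the minima at the two ends of the path at ωB97M-V/def2-TZVP//B3LYP-D3(BJ)/def2-SVP in the gas phase that comes to 3.2 kcal/mol.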